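Start from the drawing, `C[CH:1]([OH:5])[C:8]1(C)C[O:2]1>>C[CH:1]1[O:2]C[C:8]1(C)[OH:5]`: C1 carries a methyl group, a hydrogen and the hydroxyl oxygen O5, and the neighbouring carbon C8 carries a methyl group and no hydrogen.

A class here gathers steps in which the same bonds change; in this step two carbon-oxygen bonds form and two carbon-oxygen bonds break; its fellow members are steps that start from one molecule, from two public data sets, recomputed here. The sorting looks at the changing bonds and at which of them share an atom, at nothing beyond in the molecule; the members hold up to 9 non-hydrogen atoms.

The reactant is an oxirane: its three-membered ring holds C8, O2 and a methylene carbon, and C1 is the secondary alcohol carbon of the side chain on C8. O2 is the ring oxygen and bears no hydrogen; O5 is the alcohol oxygen and bears one. Note for later: each oxygen swaps its carbon partner, and reactant and product are isomers. C8-O2 breaks, opening the three-membered ring at the carbon that bears the methyl group. C1-O5 breaks, taking the hydroxyl group off C1. C8-O5 forms, and C1-O2 forms. At the saddle point the reacting atoms C1, O2, C8 and O5 form a ring of four atoms. The product `C[CH:1]1[O:2]C[C:8]1(C)[OH:5]` is an oxetane, with a new four-membered ring of C1, O2, the methylene carbon and C8. C1 now bears the ring oxygen O2, and C8 is now a tertiary alcohol carbon bearing the hydroxyl oxygen O5.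

The geometries come from B3LYP-D3(BJ)/def2-SVP; the barriers, electronic energies in the gas phase, count from the minimum at the reactant end of the path. 72.1 kcal/mol at B3LYP-D3(BJ)/def2-SVP, 75.1 kcal/mol at ωB97M-V/def2-TZVP: this step's barrier moves by +3.0 kcal/mol between the two. Its class, 127 steps computed alike, has a median of +3.4 kcal/mol for that change, with eight of ten from +0.9 kcal/mol to +5.3 kcal/mol: this step lies inside that span. The barrier at ωB97M-V/def2-TZVP of a next step computed alike is estimated by its barrier at B3LYP-D3(BJ)/def2-SVP with the class's median added, give or take 2.5 kcal/mol: the sum lay that near in eight of ten or more of the steps counted. This step's own two misses: 3.0 kcal/mol with nothing added, 0.4 kcal/mol with the median added (75.5 kcal/mol against 75.1 kcal/mol); the second is within the allowance. This step is one of the 127 steps counted.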